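The forecaster could see the structures, the bonds that change, the level of theory and the medium; it could see no calculated number. The reaction before it was `COC(=O)[C:9]1=[C:10](C(F)(F)F)[C@@H:3]2[C:2](F)=[CH:6][C@H:5]1[C:7](=O)[O:1]2>>O=[C:7]=[O:1].COC(=O)[c:9]1[cH:5][cH:6][c:2](F)[cH:3][c:10]1C(F)(F)F`. The step drawn here, read from left to right, is a retro-Diels-Alder loss of carbon dioxide from the bicyclic adduct of a 2-pyrone and an alkyne.

The drawing settles a good deal. The reactant holds a six-membered carbocycle with two double bonds, one between C9 and C10 and one between C2 and C6. A lactone bridge of O1 and C7 spans C3 and C5. C9 carries the ester group, C10 the trifluoromethyl group and C2 the fluorine. C3 and C5 each stand between two alkene carbons. Two bonds break as drawn, C5-C7 and C3-O1, and carbon dioxide leaves a benzene ring behind. What the drawing cannot settle is how long these bonds are at the transition state, how high the barrier stands and where along the path the saddle point lies.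

The forecaster reasoned that a partial charge or radical developing at C3 and C5 would be stabilized by the flanking alkene carbons. It expected both bonds to be strongly stretched at the transition state. It reasoned that the oxygen could take up its electron pair easily, so C3-O1 should be stretched further than C5-C7. The forecaster argued that two bonds must break before the ring gains its stabilization, so the step should demand real energy. It expected the electron-poor substituents and the allylic stabilization to keep that demand in bounds. The forecaster concluded that the transition state would be central, given a large release of energy and the bond stretching required.

Is there a saddle point linking the two sides? The calculation locates a structure with a single imaginary frequency of 645i cm-1, and the path runs in one stage. What does that mode do to the two bonds? Of the stretching of the two breaking bonds in the imaginary mode, C5-C7 makes up 49%.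

Now the lengths, taken one bond at a time. The carbon-carbon bond runs from C5-C7 at 1.55 Å at the reactant end of the path to C5-C7 at 1.78 Å at the transition state. The forecast of 2.10 Å for C5-C7 is 0.32 Å longer than the calculated value. The carbon-oxygen bond runs from C3-O1 at 1.45 Å at the reactant end of the path to C3-O1 at 1.89 Å at the transition state. The forecast of 2.25 Å for C3-O1 is 0.36 Å longer than the calculated value.

What does the passage cost in energy? Barriers are counted from the reactant at its lowest located minimum; unless something else is named they are given in electronic energy, in the gas phase, at ωB97M-V/def2-TZVP//B3LYP-D3(BJ)/def2-SVP. The balance of the whole step is a reaction energy in electronic energy between the separate, relaxed molecules of the two sides at ωB97M-V/def2-TZVP//B3LYP-D3(BJ)/def2-SVP in the gas phase that comes to -48.0 kcal/mol. Between the two sides the calculation places a barrier in electronic energy above the reactant at its lowest located minimum at ωB97M-V/def2-TZVP//B3LYP-D3(BJ)/def2-SVP in the gas phase that comes to 21.8 kcal/mol. The blind forecast of 27.0 kcal/mol for the barrier in electronic energy above the reactant at its lowest located minimum at ωB97M-V/def2-TZVP//B3LYP-D3(BJ)/def2-SVP in the gas phase lies 5.2 kcal/mol over the calculated value.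

That leaves the look of the saddle point, and for this a length alone will not do: what has to be known is how far each bond has come. By bond order is meant the Wiberg bond order in the IAO basis, by charge the IAO charge, at B3LYP-D3(BJ)/def2-SVP. The optimised structure has C5-C7 with a bond order of 0.61 at the transition state and C3-O1 with a bond order of 0.47. C5-C7 has made 32% of its change in bond order, and C3-O1 has made 48% of its change in bond order. Inside the six-membered ring stand C5-C6 with a bond order of 1.10, C5-C9 with a bond order of 1.10 and C6-C2 with a bond order of 1.64. On average the two breaking bonds stand at 40% of their change in bond order, with a synchronicity of 0.80 at the transition state. The blind forecast that the transition state would be central does not hold: the saddle point is early.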